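Bonds to make in `C/[N:1]=[N+:5](\C)[N-:6]C(=O)C(F)(F)F.CO/[CH:8]=[CH:9]/C>>CO[C@H:8]1[N:6](C(=O)C(F)(F)F)[N:5](C)[N:1](C)[C@@H:9]1C`: N1-C9 and N6-C8 form. No bond is drawn as breaking, but N1-N5 drops to a single bond and C9-C8 drops to a single bond. As drawn, from left to right, this step is a 1,3-dipolar cycloaddition of an azimine to an alkene. Reading the partners, `C/[N:1]=[N+:5](\C)[N-:6]C(=O)C(F)(F)F` has a chain of three nitrogens, N1, N5 and N6, with a methyl group on N1, a methyl group on N5 and a trifluoroacetyl group on N6; the formal plus sits on N5, the formal minus on N6. `CO/[CH:8]=[CH:9]/C` has the methoxy group on C8 and the methyl group on C9. So N1 ends up on the carbon with the methyl group, N6 on the carbon with the methoxy group, and `CO[C@@H:8]1[C@@H:9](C)[N:1](C)[N:5](C)[N:6]1C(=O)C(F)(F)F` is a ring of five atoms: N1, N5, N6, C8, C9. The transition state is endo, with the methyl group on the alkene as reference, and at the saddle point the reacting atoms form a ring of five atoms.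

Note for later: the saddle point and the minima on both sides were optimised at B3LYP-D3(BJ)/def2-SVP, and every other level below is a single point on those structures. Open questions: what does each other level do to the barrier? How high does the barrier then stand at each level? What does the reaction energy come to at each? Convention for everything below: the level is B3LYP-D3(BJ)/def2-SVP in the gas phase and the energies are given in electronic energy, unless something else is named; a barrier is counted from the separated molecules.

Shifts go in my notes before barriers. First the level that swaps the functional and keeps the basis set: set against B3LYP-D3(BJ)/def2-SVP, PBE0-D3(BJ)/def2-SVP//B3LYP-D3(BJ)/def2-SVP moves the barrier, counted from the separated molecules, by 0.4 kcal/mol, which counts as about the same, both in electronic energy in the gas phase. Next the level that keeps the functional and swaps the basis set: set against B3LYP-D3(BJ)/def2-SVP, B3LYP-D3(BJ)/def2-TZVP//B3LYP-D3(BJ)/def2-SVP raises the barrier, counted from the separated molecules, by 6.3 kcal/mol, both in electronic energy in the gas phase. Same basis set as that one, another functional: set against B3LYP-D3(BJ)/def2-SVP, ωB97M-V/def2-TZVP//B3LYP-D3(BJ)/def2-SVP raises the barrier, counted from the separated molecules, by 8.7 kcal/mol, both in electronic energy in the gas phase. Last comes the level with a functional and a basis set of its own: set against B3LYP-D3(BJ)/def2-SVP, M06-2X/6-311+G(d,p)//B3LYP-D3(BJ)/def2-SVP raises the barrier, counted from the separated molecules, by 6.6 kcal/mol, both in electronic energy in the gas phase.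

Now the barriers themselves, in that order, starting from the level of the geometry. The reference figure is a barrier of 6.2 kcal/mol in electronic energy above the separated molecules at B3LYP-D3(BJ)/def2-SVP in the gas phase. The functional swap gives a barrier of 6.7 kcal/mol in electronic energy above the separated molecules at PBE0-D3(BJ)/def2-SVP//B3LYP-D3(BJ)/def2-SVP in the gas phase. Then the calculation has a barrier of 12.6 kcal/mol in electronic energy above the separated molecules at B3LYP-D3(BJ)/def2-TZVP//B3LYP-D3(BJ)/def2-SVP in the gas phase. Next stands a barrier of 15.0 kcal/mol in electronic energy above the separated molecules at ωB97M-V/def2-TZVP//B3LYP-D3(BJ)/def2-SVP in the gas phase. The round closes with a barrier of 12.8 kcal/mol in electronic energy above the separated molecules at M06-2X/6-311+G(d,p)//B3LYP-D3(BJ)/def2-SVP in the gas phase.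

Now the reaction energies, same order again. To begin, the calculation has a reaction energy in electronic energy between the separate, relaxed molecules of the two sides at B3LYP-D3(BJ)/def2-SVP in the gas phase that comes to -45.0 kcal/mol. Next stands a reaction energy in electronic energy between the separate, relaxed molecules of the two sides at PBE0-D3(BJ)/def2-SVP//B3LYP-D3(BJ)/def2-SVP in the gas phase that comes to -52.8 kcal/mol. Then comes a reaction energy in electronic energy between the separate, relaxed molecules of the two sides at B3LYP-D3(BJ)/def2-TZVP//B3LYP-D3(BJ)/def2-SVP in the gas phase that comes to -35.0 kcal/mol. After that I note a reaction energy in electronic energy between the separate, relaxed molecules of the two sides at ωB97M-V/def2-TZVP//B3LYP-D3(BJ)/def2-SVP in the gas phase that comes to -47.6 kcal/mol. The round closes with a reaction energy in electronic energy between the separate, relaxed molecules of the two sides at M06-2X/6-311+G(d,p)//B3LYP-D3(BJ)/def2-SVP in the gas phase that comes to -48.5 kcal/mol.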